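Problem. Acetic acid and ethane-1,2-diamine react as `C[C:6](O)=[O:4].N[CH2:7][CH2:5][NH2:1]>>C[C:6](O)([OH:4])[CH2:7]N.[NH:1]=[CH2:5]`. How high is the barrier, and what kind of transition state is this? The answer is wanted in the following convention. The RGD1 data set gives the saddle point and the energies: electronic energies at B3LYP-D3/TZVP in the gas phase, each side as the set optimised it, each molecule on its own. Ours, on the set's geometries, are the bond orders (Wiberg, IAO basis) and the IAO charges, at B3LYP-D3(BJ)/def2-SVP. The set assigned the saddle point to this reaction with a trained classifier, and it reports no path followed from it at a DFT level.

Solution. What has to be known before any energy is which bonds change. In the reactants C7 is bonded to C5, and N1 carries H1. In the products C7 is bonded to the former carbonyl carbon C6, the former H1 sits on O4, and C5 and N1 make up an imine molecule of their own. So C7-C6 and H1-O4 form, while C7-C5 and N1-H1 break. C5-N1 rises to a double bond, and C6-O4 drops to a single bond. The reacting atoms N1, H1, O4, C6, C7 and C5 close a ring of six atoms at the transition state.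

How far has each carbon-carbon bond changed at the saddle point? By the bond orders, C7-C5 stands at 72% of its change in bond order at the transition state, and C7-C6 stands at 48% of its change in bond order. How do the two bonds to H1 stand? Here N1-H1 stands at 19% of its change in bond order, and H1-O4 stands at 16% of its change in bond order. What does this give for the four bonds as a whole? In the calculation, on average the four forming and breaking bonds stand at 39% of their change in bond order, and this is an early transition state.

How high is the saddle point? The computed energies show a 74.6 kcal/mol barrier above the separate reactants. What lies between the two sides in energy? The products come out with a reaction energy that comes to 18.0 kcal/mol. And the way back? It has a reverse barrier above the separate products that comes to 56.6 kcal/mol.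

In short: a barrier of 74.6 kcal/mol above the separate reactants at B3LYP-D3/TZVP; an early transition state. A second calculation, at the more reliable ωB97M-V/def2-TZVP//B3LYP-D3(BJ)/def2-SVP and with each molecule at its lowest located minimum, gives this step a forward barrier of 89.4 kcal/mol.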